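In `CS[C:8](=[S:6])[O:2][C:7](C)(C)[CH:3](C)C>>CS[C:8]([SH:6])=[O:2].C[C:7](C)=[C:3](C)C`, two methyl groups sit on C7 and two further methyl groups on its neighbour C3. C7 is also joined to O2, and C3 also holds H3. C8 carries the methylthio group, O2 and the doubly bound S6.

The step drawn here, read from left to right, is a Chugaev elimination.

As drawn, H3-S6 forms, and H3-C3 and C7-O2 break. C3-C7 rises to a double bond, O2-C8 rises to a double bond, and C8-S6 drops to a single bond. At the transition state the reacting atoms H3, C3, C7, O2, C8 and S6 form a ring of six atoms.

From these structures one would expect S6 to reach over for H3 as C7 lets go of O2. The forecaster reasoned that the path should pass one transition state with no intermediate, in a single stage. It argued that the bond from O2 to the tertiary C7 would be weak and that the two methyl groups on C7 would stabilize its stretching. It reasoned that the alkene with four substituents would be strongly stabilized. The barrier should therefore lie markedly below that of simple primary or secondary analogues. A tertiary leaving carbon should give the transition state carbocation-like character. The forecaster expected C7-O2 to be considerably elongated before H3 had moved much from C3 towards S6. The transition state should sit central within that single stage.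

The discussion now follows the path from its reactant end. What follows is electronic energy at B3LYP-D3(BJ)/def2-SVP in the gas phase wherever nothing else is named, with each barrier counted from the minimum at the reactant end of the path. Throughout, by bond order is meant the Wiberg bond order in the IAO basis, by charge the IAO charge.

The atoms to watch are H3, S6, C3, C7 and O2. 2% into the stretch of the path in which the bonds change, the electronic energy at B3LYP-D3(BJ)/def2-SVP in the gas phase stands at 11.8 kcal/mol above the minimum at the reactant end of the path; H3-S6 is 2.18 Å long (bond order 0.05), H3-C3 is 1.09 Å long (0.87), C7-O2 is 1.55 Å long (0.79).

Where does the transition state lie? The transition state lies at 65% of the stretch of the path in which the bonds change.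

How do H3, S6, C7 and O2 stand there? 65% into the stretch of the path in which the bonds change, the electronic energy at B3LYP-D3(BJ)/def2-SVP in the gas phase stands at 26.8 kcal/mol above the minimum at the reactant end of the path; H3-S6 is 1.91 Å long (bond order 0.24), H3-C3 is 1.19 Å long (0.64), C7-O2 is 2.24 Å long (0.20).

The blind forecast that the transition state would be central holds: judged by how far the bond changes have come at the transition state, 45% on average (under 40% early, over 60% late), the transition state is central; the per cent of the stretch says where it lies on the way, which is another measure.

Next comes the height of the climb. The climb comes out as a 32.5 kcal/mol barrier in electronic energy above the minimum at the reactant end of the path at ωB97M-V/def2-TZVP//B3LYP-D3(BJ)/def2-SVP in the gas phase. Beside it stands a 26.8 kcal/mol barrier in electronic energy above the minimum at the reactant end of the path at B3LYP-D3(BJ)/def2-SVP in the gas phase. The blind forecast of 24.0 kcal/mol for the barrier in electronic energy above the minimum at the reactant end of the path at B3LYP-D3(BJ)/def2-SVP in the gas phase was 2.8 kcal/mol too low.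

Do the bonds change together or one after the other? Along the path C7-O2 changes before H3-S6, and along the path H3-C3 and H3-S6 change together. In numbers, C7-O2 is half changed at 43% of the stretch of the path in which the bonds change, H3-C3 is half changed at 79% of that stretch, and H3-S6 is half changed at 81% of that stretch. The blind forecast that C7-O2 would change before H3-C3 along the path holds: along the path H3-C3 lags behind C7-O2.

Now the overall shape of the path. The forecast that the path would run in one stage holds: the path has a single stage.

The last atoms to visit are H3, C3 and S6, with C7 and O2 beside them. 96% into the stretch of the path in which the bonds change, the electronic energy at B3LYP-D3(BJ)/def2-SVP in the gas phase stands at 17.1 kcal/mol above the minimum at the reactant end of the path; H3-S6 is 1.39 Å long (bond order 0.84), H3-C3 is 1.82 Å long (0.10), C7-O2 is 2.46 Å long (0.03). The point at 96% of that stretch is not the path's end: its energy stands 14.3 kcal/mol above the minimum at the product end of the path. The step has a 2.8 kcal/mol reaction energy in electronic energy between the minima at the two ends of the path at B3LYP-D3(BJ)/def2-SVP in the gas phase.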